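For the step `CC(=O)[C:1]#[N+:4][S-:2].FC(F)(F)/[N:3]=[CH:5]/c1ccccc1>>CC(=O)[C:1]1=[N:4][S:2][N:3](C(F)(F)F)[C@@H:5]1c1ccccc1`, in which partner A is `CC(=O)[C:1]#[N+:4][S-:2]`, which bears C1, S2 and N4, and partner B is `FC(F)(F)/[N:3]=[CH:5]/c1ccccc1`, which bears N3 and C5, which bonds change, how far have they come at the transition state, and how high is the barrier?

Partner A has the HOMO of partner A at -6.5 eV at B3LYP-D3(BJ)/def2-SVP and the LUMO of partner A at -2.7 eV at B3LYP-D3(BJ)/def2-SVP. Partner B has the HOMO of partner B at -7.4 eV at B3LYP-D3(BJ)/def2-SVP and the LUMO of partner B at -2.2 eV at B3LYP-D3(BJ)/def2-SVP. Which pairing of an occupied with an empty orbital has the narrower gap? In the calculation, the gap from the HOMO of partner B to the LUMO of partner A at B3LYP-D3(BJ)/def2-SVP, 4.7 eV, is larger than the gap from the HOMO of partner A to the LUMO of partner B at B3LYP-D3(BJ)/def2-SVP, 4.3 eV.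

The step drawn here, read from left to right, is a 1,3-dipolar cycloaddition of a nitrile sulfide to an imine. This way round is one of two ways in which these two partners could add; calculation alone does not settle which way such partners take in an experiment.

Now the structures. In partner A, C1 carries the acetyl group and is triple-bonded to N4, which carries a formal positive charge; N4 is bonded to S2, which carries a formal negative charge. In partner B, C5 carries a hydrogen and the phenyl ring and is double-bonded to N3, which carries the trifluoromethyl group. C1 has to bond to C5 and S2 has to bond to N3, so a five-membered ring closes, made up of C1, N4, S2, N3 and C5. Two bonds form and no bond breaks. C5-N3 drops to a single bond, and C1-N4 is drawn triple on the left and double on the right.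

That leaves several questions. How long are the two forming bonds at the saddle point? How far has each one come? Does the reaction coordinate stretch both of them alike? Which partner gives up charge?

The optimised saddle point has a single imaginary frequency of 417i cm-1 and shows C1-C5 at 2.01 Å and S2-N3 at 2.62 Å at the transition state. Charges are IAO charges and bond orders are Wiberg bond orders in the IAO basis, at B3LYP-D3(BJ)/def2-SVP. The forming bonds appear as C1-C5 with a bond order of 0.40 at the transition state and S2-N3 with a bond order of 0.25. The two multiple bonds of the partners stand at C1-N4 with a bond order of 1.99 and C5-N3 with a bond order of 1.47. As for progress, C1-C5 has covered 42% of the way to its product bond order, and S2-N3 has covered 28% of the way to its product bond order. The calculation also yields a synchronicity of 0.80 at the transition state. In the imaginary mode, C1-C5 makes up 88% of the stretching of the two forming bonds in the imaginary mode, and S2-N3 makes up 12% of the stretching of the two forming bonds in the imaginary mode. Placing this structure on the path, the saddle point is early, and along the path the bonds change in one stage. On the flow of charge, partner A has given up 0.13 e of charge at the transition state, and partner B has taken up 0.13 e of charge at the transition state.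

How high is the barrier? For the energies, here the level is PBE0-D3(BJ)/def2-TZVP//B3LYP-D3(BJ)/def2-SVP in the gas phase, energies are told in electronic energy and a barrier is measured from the complex of the two partners, save where something else is named. The calculation gives a barrier of 13.4 kcal/mol in electronic energy above the complex of the two partners at PBE0-D3(BJ)/def2-TZVP//B3LYP-D3(BJ)/def2-SVP in the gas phase.

What does it cost to bend each partner into shape? Computed, the electronic distortion energy of partner A at B3LYP-D3(BJ)/def2-SVP in the gas phase, 19.5 kcal/mol, is larger than that of partner B, 8.4 kcal/mol. Distortion and interaction then combine as follows: the 19.5 kcal/mol of electronic energy to distort partner A, the 8.4 kcal/mol of electronic energy to distort partner B and the electronic interaction energy of -23.0 kcal/mol between them add up to the barrier of 4.9 kcal/mol in electronic energy above the separated molecules at B3LYP-D3(BJ)/def2-SVP in the gas phase.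

Where does the step end? The path from the complex to the ring closes with a reaction energy of -29.3 kcal/mol in electronic energy between the minima at the two ends of the path at PBE0-D3(BJ)/def2-TZVP//B3LYP-D3(BJ)/def2-SVP in the gas phase.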